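The forecaster could see the two structures, the bonds that change, the level and the medium. It could see no number of the calculation. The step as drawn is `CC[C@@H:6]([CH:1]=[CH2:2])[S:8][C:5]#[N:3]>>CC/[CH:6]=[CH:1]/[CH2:2][N:3]=[C:5]=[S:8]`.

As drawn, from left to right, this step is a [3,3]-sigmatropic rearrangement of an allylic cyanate or thiocyanate to an isocyanate or isothiocyanate.

In the reactant S8 stands on C6, which also bears the ethyl group and the vinyl unit of C1 and C2. S8 is joined to the cyano carbon C5, and C5 carries N3 at the far end. In the product N3 stands on the terminal carbon C2. The bond N3-C2 forms and S8-C6 breaks. C6-C1 rises to a double bond, C1-C2 drops to a single bond, N3-C5 drops to a double bond, and C5-S8 rises to a double bond.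

How high should the barrier be? The forecaster pictured the six atoms from C6 round to S8 as one cyclic array. The forecaster reasoned that the electrons would reorganize around that ring with no charge separation required. It expected the barrier to lie below that of a stepwise ionization. The forecaster thought the ethyl group on C6 would help by stabilizing partial positive character at C6 as the bond to sulfur lengthened. The forecaster argued that the weak carbon-sulfur link would make the breaking easy.

What should the two changing bonds look like at the transition state? The forecaster expected S8-C6 to be stretched considerably and yet not severed. It expected N3-C2 to be still long and only partly formed.

Where on the path should the transition state stand? The forecaster reasoned that the product would be the more stable isomer, since the cumulated isothiocyanate and the internal alkene should both lower the energy. It concluded that the transition state would be central.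

Now to the calculation, and first to the distances. How far apart do the reacting atoms stand at the saddle point? The breaking bond begins with an S8-C6 distance of 1.89 Å at the reactant end of the path. The optimised structure has an S8-C6 distance of 2.63 Å at the transition state. The forecast of 2.50 Å for S8-C6 turned out 0.13 Å too short, which counts as a hit.

The forming bond comes next. It ends with an N3-C2 distance of 1.43 Å at the product end of the path. The calculation finds an N3-C2 distance of 2.17 Å at the transition state. The forecast of 2.20 Å for N3-C2 turned out 0.03 Å too long, which counts as a hit.

How far have the bonds come at that point? The charges are IAO charges and the bond orders are of Wiberg's kind, in the IAO basis, at B3LYP-D3(BJ)/def2-SVP. The two bonds that form and break stand at S8-C6 with a bond order of 0.30 at the transition state and N3-C2 with a bond order of 0.29. Elsewhere in the ring the computed structure has C5-S8 with a bond order of 1.51 and C6-C1 with a bond order of 1.48. Beside them stand N3-C5 with a bond order of 2.41 and C1-C2 with a bond order of 1.46. S8-C6 has made 67% of its change in bond order, and N3-C2 has made 29% of its change in bond order. On average the two forming and breaking bonds stand at 48% of their change in bond order. Concerning the position of the saddle point on the path, the blind forecast that the transition state would be central holds: the transition state is central. At the transition state, S8-C6 is further along than N3-C2, and the calculation adds a synchronicity of 0.61 at the transition state.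

How high, then, is the climb to this saddle point? For the energies, the setting, unless another is named: electronic energy with zero-point energy, ωB97M-V/def2-TZVP//B3LYP-D3(BJ)/def2-SVP, the gas phase, with a barrier measured from the reactant at its lowest located minimum. The calculation gives a barrier of 25.0 kcal/mol at ωB97M-V/def2-TZVP//B3LYP-D3(BJ)/def2-SVP in the gas phase, in electronic energy with zero-point energy, above the reactant at its lowest located minimum. The blind forecast of 25.0 kcal/mol for the barrier in electronic energy with zero-point energy above the reactant at its lowest located minimum at ωB97M-V/def2-TZVP//B3LYP-D3(BJ)/def2-SVP in the gas phase turned out exactly right, which counts as a hit.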